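A: Here is the step as drawn: `c1c2c(oc(c2)C)[n:9]c(=O)n1[C@H]1C=C[C@@H](CO)O1.[CH2:7]([Cl:8])C(=O)NC>>c1c(C)oc2[n+:9](c(n(cc12)[C@H]1C=C[C@H](O1)CO)=O)[CH2:7]C(NC)=O.[Cl-:8]`. N9 is a ring nitrogen with no substituent, and it stands between the ring carbonyl carbon and a fusion carbon that also bears the ring oxygen. C7 is a methylene carrying Cl8 and the carbonyl of the methylamide group.

B: Which bonds have to change?

A: N9-C7 forms and C7-Cl8 breaks, so both changes fall on C7. In the product N9 carries a formal positive charge, and Cl8 stands alone as chloride.

A: The step is an SN2 attack on an alkyl halide by the ring nitrogen of a pyridine-type heteroarene.

B: Do the two carbonyl groups take part directly?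

A: Neither appears among the bonds that change. They sit next to the reacting atoms, one beside N9 and one on C7.

B: Then the open questions are these. How long are the two reacting bonds at the saddle point? How far has each one changed there? Which partner gives up electrons? What is the barrier?

A: Take the lengths. The computed saddle point has lengths of 1.93 Å for N9-C7 and 2.40 Å for C7-Cl8 in the transition state.

B: And on either side of it?

A: For comparison, the computation yields C7-Cl8 of length 1.79 Å in the path's first minimum, and N9-C7 measuring 1.47 Å at the product end of the path.

B: What do the bond orders say?

A: Here charges and Wiberg bond orders were computed with GFN2-xTB. The saddle point carries an N9-C7 bond order of 0.41 in the transition structure and a C7-Cl8 bond order of 0.45.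

B: Which way does charge go between the partners?

A: In the calculation, the substrate has given up charge at the saddle point, and the chloroacetamide has taken up charge at the transition state.

B: That leaves the height of the barrier.

A: Barriers start from the complex of the two partners, in gas-phase free energy (Grimme's treatment of low modes, 298 K, 1 atm), where nothing else is named. Behind both energies and geometries stands OrbMol v2, a neural network potential. The step faces a 38.1 kcal/mol barrier. The barrier rests on a single starting conformer. The potential was trained to match ωB97M-V/def2-TZVPD.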